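In `[N-:1]=[N+:9]=[O:3].COB(OC)[C:8]#[CH:4]>>COB(OC)[c:8]1[n:1][n:9][o:3][cH:4]1`, a boron atom bearing two methoxy groups sits on C8 of the alkyne, and a single hydrogen sits on C4.

As drawn, from left to right, this step is a 1,3-dipolar cycloaddition of nitrous oxide to an alkyne.

What is each molecule? The left side holds two. Nitrous oxide is an open chain of three atoms with N9 in the middle, double bonds to N1 and O3, a formal positive charge on N9 and a formal negative charge on N1. The alkyne partner has a triple bond between C4 and C8, and its boron atom is bonded to C8 and to the oxygen atoms of both methoxy groups. The right side holds one neutral molecule, a five-membered ring of two carbon atoms, two nitrogen atoms and one oxygen atom.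

Which bonds are new? Two bonds form: O3-C4 joins the oxygen end of the chain to the carbon bearing hydrogen, and N1-C8 joins the nitrogen end to the carbon bearing boron.

Which bonds are gone? No link between two atoms is gone. O3-N9 drops to a single bond, and C4-C8, triple on the left, drops to a double bond.

Electronic energies in the gas phase are used throughout; one set of geometries, optimised at B3LYP-D3(BJ)/def2-SVP, serves both levels; reaction energies are differences between the separate, relaxed molecules of the two sides.

This step's reaction energy is -40.5 kcal/mol at M06-2X/def2-TZVP and -42.9 kcal/mol at ωB97M-V/def2-TZVP; the shift is -2.4 kcal/mol.

In this class, with 119 steps counted, the shift has its median at -3.3 kcal/mol; -3.9 kcal/mol to -3.0 kcal/mol holds eight of ten; this step, one of those counted, lies over that span.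

For a further step of this class, its reaction energy at M06-2X/def2-TZVP less 3.3 kcal/mol stands for the one at ωB97M-V/def2-TZVP, give or take 0.6 kcal/mol, as far as that span reaches from the median; what the margin covers is the shift's spread among the counted steps, not the error of either level.

This step by the rule: -40.5 kcal/mol less 3.3 kcal/mol comes to -43.8 kcal/mol; the value computed at ωB97M-V/def2-TZVP is -42.9 kcal/mol; the two values lie 0.9 kcal/mol apart, outside the margin; the rule aside, 2.4 kcal/mol separates the value at M06-2X/def2-TZVP from the value at ωB97M-V/def2-TZVP.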